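`FC(F)(F)[C:5]#[N+:2][O-:3].C/[CH:8]=[CH:7]\Cl`

The bonds that change in this case lie in a ring of five atoms: C5, N2 and O3 of the first partner, C7 and C8 of the second. The first partner, `FC(F)(F)[C:5]#[N+:2][O-:3]`, carries a trifluoromethyl group on C5; as drawn, C5 is triply bonded to N2, N2 bears a formal positive charge, and O3 a formal negative one. The second partner, `C/[CH:8]=[CH:7]\Cl`, is an alkene with chlorine on C7 and a methyl group on C8. The product, `C[C@@H:8]1[O:3][N:2]=[C:5](C(F)(F)F)[C@@H:7]1Cl`, is a five-membered ring in which C7 still holds the chlorine and C8 the methyl group.

Reading the drawn structures side by side gives the list of changes. C5-C7 forms, and O3-C8 forms. C5-N2 drops to a double bond, and C7-C8 drops to a single bond. The whole reaction is written `FC(F)(F)[C:5]#[N+:2][O-:3].C/[CH:8]=[CH:7]\Cl>>C[C@@H:8]1[O:3][N:2]=[C:5](C(F)(F)F)[C@@H:7]1Cl`.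

Three questions are open, and the structures alone settle none of them. Where on the path does the transition state lie? How high is the barrier? And where along the path does each of the two new bonds reach the midpoint of its change?

Two conventions are needed to follow the path. On the energies, what follows is electronic energy at B3LYP-D3(BJ)/def2-SVP in the gas phase wherever nothing else is named, with each barrier counted from the complex of the two partners. On the bonding, the bond orders are of Wiberg's kind, in the IAO basis.

The thing to look at near the reactant end is the pair of contacts that close the ring, carbon to carbon on one side and oxygen to carbon on the other. The calculation finds that at 4% of the stretch of the path in which the bonds change the electronic energy at B3LYP-D3(BJ)/def2-SVP in the gas phase is 9.8 kcal/mol above the complex of the two partners, with C5-C7 at 2.50 Å (bond order 0.07), O3-C8 at 2.63 Å (0.05).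

The next matter is the position of the saddle point. On the computed path, the transition state lies at 29% of the stretch of the path in which the bonds change. In terms of bonding, judged by how far the bond changes have come, the transition state is early. The climb to that point comes out as a barrier of 15.1 kcal/mol in electronic energy above the complex of the two partners at B3LYP-D3(BJ)/def2-SVP in the gas phase. A single-point treatment on the same geometry yields a barrier of 18.0 kcal/mol in electronic energy above the complex of the two partners at ωB97M-V/def2-TZVP//B3LYP-D3(BJ)/def2-SVP in the gas phase.

The question of the two new bonds is answered for each bond separately. For the carbon-carbon contact, C5-C7 reaches half of its change at 42% of the stretch of the path in which the bonds change. For the oxygen-carbon contact, O3-C8 reaches half of its change at 53% of that stretch. As to the overall form of the profile, the path runs in one stage.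

What remains is the product side of the path, where the same two distances and their bond orders are again the quantities to inspect, along with the energy relative to the starting complex. In the computed profile, at 74% of the stretch of the path in which the bonds change the electronic energy at B3LYP-D3(BJ)/def2-SVP in the gas phase is 13.5 kcal/mol below the complex of the two partners, with C5-C7 at 1.64 Å (bond order 0.90), O3-C8 at 1.97 Å (0.64).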